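`CC(C)(Br)[CH:8]=[O+:6][BH3-:3]`

As drawn, the reacting carbon C8 is the carbon of an aldehyde group, and the carbon next to it is quaternary, with a bromine atom and two methyl groups on it: `CC(C)(Br)[CH:8]=[O+:6][BH3-:3]>>CC(C)(Br)[CH2:8][O:6][BH2:3]`. As drawn, from left to right, this step is a hydride shift from boron to carbon in the Lewis adduct of a borane and a carbonyl compound. The left side is a single molecule, the adduct, in which O6 carries a formal positive charge and B3 a formal negative charge. C8 bears one hydrogen there, and B3 bears three, among them H3. The right side is also a single molecule, an alkoxyborane with no formal charge on any atom. The new bond on the product side is H3-C8, and two hydrogens now stand on C8, which has become a methylene carbon beside the oxygen. The bond that is gone is B3-H3, and two hydrogens remain on B3. The double bond of the left side is also absent on the right: C8-O6 drops to a single bond. The quaternary carbon with its bromine atom stands next to the new methylene carbon.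

The geometries, the harmonic frequencies and the energies all come from one level, B3LYP-D3(BJ)/def2-SVP in the gas phase; throughout this class one molecule becomes another; both reaction energies are differences between the reactant and the product, each at its lowest located minimum, product side less reactant side. This step has an electronic reaction energy of -40.1 kcal/mol; with zero-point energy it stands at -37.4 kcal/mol: a correction of +2.7 kcal/mol. With the count of molecules unchanged no vibration is won from free motion or lost to it; each vibration holds zero-point energy even at absolute zero, and the correction comes from how stiff the vibrations are on either side. Class aside, over 14,077 computed steps in which one molecule becomes another, none larger than 26 non-hydrogen atoms, the median of the corrections is 0.0 kcal/mol and four in five fall between -0.9 kcal/mol and +1.8 kcal/mol; so a step of no known class is estimated by its electronic reaction energy unchanged, with 1.8 kcal/mol as the margin. For the 253 steps counted in this class alone the correction has a median of +2.6 kcal/mol and spans +2.1 kcal/mol to +2.8 kcal/mol in four cases of five; this step lies inside that range. To estimate the reaction energy with zero-point energy of a further step of this class, add 2.6 kcal/mol to its electronic reaction energy and allow 0.5 kcal/mol, as far as that range reaches from the median; the two margins come from how far the corrections scatter; the error of the level itself is in neither. Worked on this step, the rule by the count of molecules keeps -40.1 kcal/mol; computed: -37.4 kcal/mol; 2.7 kcal/mol apart, outside the count's margin of 1.8 kcal/mol. The class's rule, worked likewise: -40.1 kcal/mol plus 2.6 kcal/mol gives -37.5 kcal/mol, 0.1 kcal/mol from the computed -37.4 kcal/mol, inside the class's margin of 0.5 kcal/mol; the nearer estimate is the class's.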